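A: Start from the drawings. The hydrogen member is `C/[C:4](O)=[N:1]\[CH:5]=[CH:6]\C`, the hydroxy member `C/[CH:6]=[C:5](O)/[N:1]=[C:4](\C)O`. In each, C4 carries a methyl and a hydroxyl group and is doubly bonded to N1. N1 is attached to C5, and C5 is doubly bonded to C6, which carries a methyl group.

B: And the ring closes between the ends?

A: Yes. C4-C6 forms, and the products `C[CH:6]1[CH:5]=[N:1][C:4]1(C)O` and `C[C@@H:6]1[C:5](O)=[N:1][C@@:4]1(C)O` are rings of four atoms. The one change sits on C5, an atom that takes part in no new bond but is joined directly to C6.

B: What would one make of that without numbers?

A: The forecaster reasoned that a group on C5 would act electronically, being off the two ends that have to twist. It reasoned that the hydroxyl would push electron density onto C6 and make that end nucleophilic. It thought that C4 would be the electrophilic end. With hydrogen on C5, the forecaster expected C6 to have no such help. It therefore expected the hydroxy member to have the lower barrier.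

B: State the convention, then the verdict.

A: For the energies, what follows is electronic energy at ωB97M-V/def2-TZVP on geometries from B3LYP-D3(BJ)/def2-SVP in the gas phase wherever nothing else is named, with each barrier counted from the minimum at the reactant end of the path. On the order of the two members, the blind forecast that the hydroxy member would have the lower barrier holds: the barrier in electronic energy above the minimum at the reactant end of the path at ωB97M-V/def2-TZVP//B3LYP-D3(BJ)/def2-SVP in the gas phase for the hydroxy member, 32.5 kcal/mol, is lower than that for the hydrogen member, 40.4 kcal/mol.

B: How wide is the gap?

A: In the calculation, the barrier in electronic energy above the minimum at the reactant end of the path at ωB97M-V/def2-TZVP//B3LYP-D3(BJ)/def2-SVP in the gas phase of the hydroxy member lies 7.9 kcal/mol below that of the hydrogen member. As to its size, the blind forecast of 4.0 kcal/mol for the gap by which the hydroxy member would lie below the other, both barriers taken in electronic energy above the minimum at the reactant end of the path at ωB97M-V/def2-TZVP//B3LYP-D3(BJ)/def2-SVP in the gas phase, came out 3.9 kcal/mol too small.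

B: Where does each step end?

A: At the product minima, the reaction energy in electronic energy between the minima at the two ends of the path at ωB97M-V/def2-TZVP//B3LYP-D3(BJ)/def2-SVP in the gas phase for the hydrogen member, 15.4 kcal/mol, is higher than that for the hydroxy member, 5.5 kcal/mol.

B: Now the two saddle points. What do the reacting atoms look like there?

A: They form a ring of four atoms in both cases, and the transition state is central in both members. For the charges, the bond orders are of Wiberg's kind, in the IAO basis and the charges are IAO charges, at B3LYP-D3(BJ)/def2-SVP. On the carbon next to the changed group, the charge on C6 at the transition state of the hydrogen member, -0.23 e, is more positive than that at the transition state of the hydroxy member, -0.27 e. The optimised structures also show a charge of 0.37 e on C4 at the transition state of the hydrogen member and a charge of 0.39 e on C4 at the transition state of the hydroxy member.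

B: Do the geometry's own energies tell of two barriers as well?

A: There the hydrogen member has a barrier of 42.3 kcal/mol in electronic energy above the minimum at the reactant end of the path at B3LYP-D3(BJ)/def2-SVP in the gas phase for the hydrogen member. The hydroxy member comes to a barrier of 33.7 kcal/mol in electronic energy above the minimum at the reactant end of the path at B3LYP-D3(BJ)/def2-SVP in the gas phase for the hydroxy member.

B: That leaves the new bond itself. How long is it at each saddle point?

A: Computed, C4-C6 at the transition state of the hydrogen member, 2.08 Å, is shorter than that bond at the transition state of the hydroxy member, 2.15 Å.

B: Does that distance go along with the barrier in this pair?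

A: In this pair the lower barrier in electronic energy above the minimum at the reactant end of the path at ωB97M-V/def2-TZVP//B3LYP-D3(BJ)/def2-SVP in the gas phase goes with the longer C4-C6 distance at the transition state.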